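Start with what the forecaster had in front of it: the drawn structures, the bonds that change, the level and the medium. It had none of the calculation's numbers. The step as drawn is `O=[N+]([O-])c1ccc([N:6]=[N+:3]=[N-:7])cc1.CO[CH:8]=[CH2:4]>>CO[C@H:8]1[N:6](c2ccc([N+](=O)[O-])cc2)[N:3]=[N:7][CH2:4]1`. As drawn, from left to right, this step is a 1,3-dipolar cycloaddition of an azide to an alkene. Partner A is `[N-:7]=[N+:3]=[N:6]c1ccc([N+](=O)[O-])cc1`, which bears N3, N6 and N7, and partner B is `[CH2:4]=[CH:8]OC`, which bears C4 and C8.

Read the drawing first. N6 carries the aryl ring, with the nitro group on the ring carbon opposite N6. N3 stands in the middle of the azide and N7 at its open end. In the alkene, C8 carries the methoxy group and C4 is the methylene end. Two bonds form, N6-C8 and N7-C4, and they close a ring of five atoms. In the product C8-C4 has dropped to a single bond, and N6-N3 has dropped to a single bond as well.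

The forecaster reasoned that the methoxy group would push electron density onto C4 and that N7 would be the electrophilic end of the azide. The forecaster argued that the nitro group would lower the azide's empty orbitals and sharpen that pairing. From that pairing the forecaster expected N7-C4 to be the shorter forming bond, with N6-C8 lagging behind it at a greater length. The forecaster reasoned that the nitro group and the methoxy group would both help the reaction along, and it guessed a figure for the barrier above the complex of the two partners. The forecaster pictured both forming bonds still stretched at the saddle point and the azide only a little bent, and it concluded that the transition state would be early.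

Now the calculation, beginning with the saddle point itself, which carries a single imaginary frequency of 309i cm-1. Take the bond at the methylene end: the optimised structure has N7-C4 measuring 2.04 Å at the transition state, and the forecast of 2.10 Å for N7-C4 was 0.06 Å too long, which counts as a hit. At the carbon with the methoxy group there is N6-C8 measuring 2.31 Å; the forecast of 2.40 Å for N6-C8 was 0.09 Å too long, which counts as a hit. The ring, once closed, has N7-C4 measuring 1.47 Å at the product end of the path and N6-C8 measuring 1.46 Å.

The charges are IAO charges and the bond orders are of Wiberg's kind, in the IAO basis, at B3LYP-D3(BJ)/def2-SVP. With that in hand, how far has each bond come at the saddle point? The two new bonds show N7-C4 with a bond order of 0.43 at the transition state and N6-C8 with a bond order of 0.23. Among the bonds already present in the partners, the same structure has N6-N3 with a bond order of 1.36, C8-C4 with a bond order of 1.45 and N7-N3 with a bond order of 2.04. N7-C4 stands at 43% of its change in bond order, and N6-C8 stands at 24% of its change in bond order. The two forming bonds have made 33% of their change in bond order on average. In the motion across the saddle point, of the stretching of the two forming bonds in the imaginary mode, N7-C4 makes up 75%. The blind forecast that the transition state would be early holds: the transition state is early. Along the path the bonds change in one stage, and along the path N6-C8 lags behind N7-C4.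

That leaves the energies. Energies are given in electronic energy at ωB97M-V/def2-TZVP//B3LYP-D3(BJ)/def2-SVP in the gas phase and a barrier is counted from the complex of the two partners, unless something else is named. For the step as a whole the calculation arrives at a -29.1 kcal/mol reaction energy at ωB97M-V/def2-TZVP//B3LYP-D3(BJ)/def2-SVP in the gas phase, in electronic energy, between the minima at the two ends of the path.

What does the saddle point cost each partner, and what comes back? A first figure for the climb is a 16.3 kcal/mol barrier at B3LYP-D3(BJ)/def2-SVP in the gas phase, in electronic energy, above the complex of the two partners. Looking at the two partners side by side, the electronic distortion energy of partner B at B3LYP-D3(BJ)/def2-SVP in the gas phase, 6.9 kcal/mol, is smaller than that of partner A, 24.4 kcal/mol. On the full balance, the 24.4 kcal/mol of electronic energy to distort partner A, the 6.9 kcal/mol of electronic energy to distort partner B and the electronic interaction energy of -20.5 kcal/mol between them add up to the barrier of 10.8 kcal/mol in electronic energy above the separated molecules at B3LYP-D3(BJ)/def2-SVP in the gas phase. The depth of the complex is no sharp number here: in a double-zeta basis close partners borrow each other's basis functions, and that lowers both the complex and the transition state by a few kcal/mol against the separated molecules.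

Then the medium. Going from the gas phase to a conductor-like polarizable continuum model of acetonitrile at B3LYP-D3(BJ)/def2-SVP, in electronic energy, moves the barrier, counted from the separated molecules, by 0.4 kcal/mol: the two values count as about the same. Going from the gas phase to the SMD (solvation model based on density) continuum model of acetonitrile at B3LYP-D3(BJ)/def2-SVP, in electronic energy, lowers the barrier, counted from the separated molecules, by 1.5 kcal/mol.

Last comes the height of the climb from the complex, the number a chemist looks for in a step like this one. One check gives a 15.9 kcal/mol barrier at PBE0-D3(BJ)/def2-SVP//B3LYP-D3(BJ)/def2-SVP in the gas phase, in electronic energy, above the complex of the two partners. A second check gives a 17.3 kcal/mol barrier at PBE0-D3(BJ)/def2-TZVP//B3LYP-D3(BJ)/def2-SVP in the gas phase, in electronic energy, above the complex of the two partners. A third gives a 22.5 kcal/mol barrier at ωB97X-D/def2-TZVP//B3LYP-D3(BJ)/def2-SVP in the gas phase, in electronic energy, above the complex of the two partners. The closing figure is a 21.7 kcal/mol barrier at ωB97M-V/def2-TZVP//B3LYP-D3(BJ)/def2-SVP in the gas phase, in electronic energy, above the complex of the two partners. The blind forecast of 15.0 kcal/mol for the barrier in electronic energy above the complex of the two partners at ωB97M-V/def2-TZVP//B3LYP-D3(BJ)/def2-SVP in the gas phase was 6.7 kcal/mol too low.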